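`COB(OC)[C:6]1=[CH:7][C@H:5]2[O:4][C:9](=O)[C@:8]1(Cl)[CH:11]=[CH:1]2`

Three features of the bicyclic reactant can be read off the drawing. C6 carries the dimethoxyboryl group and is double-bonded to C7, which bears a hydrogen. C8, the neighbour of C6, is a quaternary carbon that carries chlorine and is also bonded to the carbonyl carbon C9 and to C11. C5, the opposite bridgehead, carries a hydrogen and the ring oxygen O4, and C11 and C1 form a second double bond between the two bridgeheads. The carbons C1, C5, C7, C6, C8 and C11 make up a ring, and O4 and C9 bridge it from C5 to C8.

As drawn, the step is `COB(OC)[C:6]1=[CH:7][C@H:5]2[O:4][C:9](=O)[C@:8]1(Cl)[CH:11]=[CH:1]2>>O=[C:9]=[O:4].COB(OC)[c:6]1[c:8](Cl)[cH:11][cH:1][cH:5][cH:7]1`. As drawn, from left to right, this step is a retro-Diels-Alder loss of carbon dioxide from the bicyclic adduct of a 2-pyrone and an alkyne. Two bonds break, C8-C9 and C5-O4, and no new sigma bond is drawn between any two atoms. The bridge leaves with its carbonyl oxygen, while the boron group and the chlorine stay on neighbouring carbons of the benzene ring.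

From these structures one would expect a single passage over one saddle point, with no intermediate on the way. The forecaster pictured C5-O4 as a polar bond that should stretch as C5 takes on allylic character. Chlorine and the neighbouring alkene might ease the loss of the bond at C8, but the forecaster expected C8-C9 to lag behind C5-O4. The transition state was thought to sit roughly midway between reactant and product geometry, with both bonds substantially broken and neither fully so. The forecaster reasoned that the new benzene ring and the boron substituent should lower the barrier somewhat.

For the path that now follows, the level is B3LYP-D3(BJ)/def2-SVP in the gas phase and the energies are given in electronic energy, unless something else is named; a barrier is counted from the minimum at the reactant end of the path, and bond orders are Wiberg bond orders in the IAO basis and charges are IAO charges. Take C8-C9 and C5-O4 on the climb: at 27% of the stretch of the path in which the bonds change the electronic energy at B3LYP-D3(BJ)/def2-SVP in the gas phase is 12.9 kcal/mol above the minimum at the reactant end of the path, with C8-C9 at 1.75 Å (bond order 0.67), C5-O4 at 1.81 Å (0.58).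

Where on this stretch does the transition state lie? The transition state comes at 35% of the stretch of the path in which the bonds change. The blind forecast that the transition state would be central holds: judged by how far the bond changes have come at the transition state, 40% on average (under 40% early, over 60% late), the transition state is central; the per cent of the stretch says where it lies on the way, which is another measure.

For the height of that saddle point, the calculation offers a barrier in electronic energy above the minimum at the reactant end of the path at ωB97M-V/def2-TZVP//B3LYP-D3(BJ)/def2-SVP in the gas phase that comes to 18.9 kcal/mol. The path's own figure is a barrier in electronic energy above the minimum at the reactant end of the path at B3LYP-D3(BJ)/def2-SVP in the gas phase that comes to 14.0 kcal/mol. The blind forecast of 27.0 kcal/mol for the barrier in electronic energy above the minimum at the reactant end of the path at B3LYP-D3(BJ)/def2-SVP in the gas phase lies 13.0 kcal/mol over the calculated value.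

Do C5-O4 and C8-C9 change together or one after the other? The blind forecast that C5-O4 would change before C8-C9 along the path has the numbers leaning in its favour: they put C5-O4 ahead, though not by enough on every measure for a firm call. C5-O4 is half changed at 37% of the stretch of the path in which the bonds change, and C8-C9 is half changed at 47% of that stretch. As to the form of the path as a whole, the blind forecast that the path would run in one stage holds: along the path the bonds change in one stage.

Turning back to C8-C9 and C5-O4 on the descent, at 97% of the stretch of the path in which the bonds change the electronic energy at B3LYP-D3(BJ)/def2-SVP in the gas phase is 25.2 kcal/mol below the minimum at the reactant end of the path, with C8-C9 at 2.40 Å (bond order 0.07), C5-O4 at 2.30 Å (0.03).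

The point at 97% of that stretch is not the path's end: its energy stands 31.9 kcal/mol above the minimum at the product end of the path. The calculation gives a reaction energy of -57.1 kcal/mol in electronic energy between the minima at the two ends of the path at B3LYP-D3(BJ)/def2-SVP in the gas phase.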